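Start with the groups in `C[n:7]1[n:3][n:6][c:9](-c2ccccc2-c2ccc(F)cc2)[n:1]1>>C[N-:7][N+:1]#[C:9]c1ccccc1-c1ccc(F)cc1.[N:3]#[N:6]`. What sits on the reacting atoms? N7 carries a methyl group and C9 carries an aryl group: a benzene ring whose ortho carbon bears a second benzene ring, and that second ring has a fluorine para to the link between the two rings.

The step drawn here, read from left to right, is a loss of dinitrogen from a 2,5-disubstituted tetrazole to a nitrile imine.

What does the ring in `C[n:7]1[n:3][n:6][c:9](-c2ccccc2-c2ccc(F)cc2)[n:1]1` look like? You have five ring atoms, in the order N7, N3, N6, C9, N1, and the ring closes from N1 back to N7. Four of them are nitrogens and one is carbon. N1, N3 and N6 carry no substituent, which leaves the methyl group and the aryl group as the only groups on the ring. Where do those two stand relative to each other? N7 lies between N3 and N1, and C9 lies between N6 and N1, with N1 as the one atom linking them on the short side of the ring.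

Which bonds have to go? Two bonds break: C9-N6 and N7-N3. These two cuts lie on either side of the pair N3 and N6, and that pair leaves as dinitrogen, `[N:3]#[N:6]`, with a triple bond between N3 and N6. What stays behind? An open chain, `C[N-:7][N+:1]#[C:9]c1ccccc1-c1ccc(F)cc1`, built from N7, N1 and C9. C9-N1 is drawn there as a triple bond, N1 bears a formal positive charge, and N7 bears a formal negative charge.

Geometries from B3LYP-D3(BJ)/def2-SVP; on them electronic energies in the gas phase, barriers from the reactant at its lowest located minimum. Between B3LYP-D3(BJ)/def2-SVP and ωB97M-V/def2-TZVP this step's barrier moves by +8.5 kcal/mol: from 41.9 kcal/mol to 50.4 kcal/mol. Among the 171 steps of its class computed alike the median move is +7.9 kcal/mol; between +7.0 kcal/mol and +9.0 kcal/mol lie eight of ten: this step lies inside that span. For a next step of this class computed alike: add the class's median to the barrier at B3LYP-D3(BJ)/def2-SVP and allow for 1.1 kcal/mol: in eight of ten or more of these steps the sum lay that near the barrier at ωB97M-V/def2-TZVP. For this step the sum is 49.8 kcal/mol and the barrier at ωB97M-V/def2-TZVP 50.4 kcal/mol: 0.6 kcal/mol apart, within the allowance; with nothing added the two barriers lie 8.5 kcal/mol apart; this step is one of the 171 steps counted.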